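Question: which bonds form and which are lost in the step `O=[C:8]=[CH:6]Cl.O=[C:3]=[CH:2]Br>>O=[C:8]1[C@@H:6](Cl)[C:3](=O)[C@H:2]1Br`, and what stands at its reacting atoms?

In `O=[C:8]=[CH:6]Cl`, C6 bears a chlorine and a hydrogen and is doubly bonded to C8, which is in turn doubly bonded to oxygen. In `O=[C:3]=[CH:2]Br`, C2 bears a bromine and a hydrogen and is doubly bonded to C3, which is likewise doubly bonded to oxygen. The step drawn here, read from left to right, is a [2+2] cycloaddition of two ketenes to a cyclobutane-1,3-dione.

The right side is the single molecule `O=[C:3]1[C@H:6](Cl)[C:8](=O)[C@@H:2]1Br`, which contains a four-membered carbon ring. C6-C3 forms and joins the chlorine-bearing carbon to the carbonyl carbon of the bromine-bearing ketene. C8-C2 forms and joins the carbonyl carbon of the chlorine-bearing ketene to the bromine-bearing carbon. C6-C8 drops to a single bond, and C2-C3 drops to a single bond. The product is drawn with a defined configuration at C6 and at C2.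

By reaction energy is meant the difference between the separate, relaxed molecules of the two sides; the geometries come from B3LYP-D3(BJ)/def2-SVP and stay the same at both levels; all energies are electronic energies in the gas phase. At B3LYP/def2-SVP this step's reaction energy is -27.1 kcal/mol; at B3LYP-D3(BJ)/def2-SVP it is -32.5 kcal/mol; that is a shift of -5.4 kcal/mol. For this class (52 counted steps), the median shift is -7.3 kcal/mol and eight of ten fall between -7.9 kcal/mol and -5.2 kcal/mol; this step, not one of those counted, lies inside that span. On a further step of the class, the class's rule gives that step's reaction energy at B3LYP-D3(BJ)/def2-SVP as the one at B3LYP/def2-SVP less 7.3 kcal/mol, with a margin of 2.1 kcal/mol (how far that span reaches from its median); the margin is on the shift between the two levels alone, not on how accurate either level is. Worked on this step, -27.1 kcal/mol less 7.3 kcal/mol makes -34.4 kcal/mol, against -32.5 kcal/mol at B3LYP-D3(BJ)/def2-SVP; the difference, 1.9 kcal/mol, is inside the margin.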